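What barrier and what transition state belong to the step `O=C(C)N(c1cc(c(O)c(NC(c2n[nH]nn2)=O)[c:9]1)C(=O)C)C[CH:7]=[CH2:6]>>n1[nH]nc(n1)C(Nc1[c:9]2c(cc(C(=O)C)c1O)N(C(C)=O)C[C@@H:7]2[CH2:6])=O`?

C9 is a ring carbon with an open valence. On one side it has the ring carbon that bears the nitrogen of the allyl group, and that nitrogen also carries an acetyl group. On the other side it has the ring carbon that bears the amide nitrogen, whose carbonyl group is joined to a tetrazole ring. The hydroxyl and acetyl groups stand on ring carbons further round. In the allyl group, C7 is the internal alkene carbon and C6 the terminal one. C7-C9 is the new bond, and C6-C7 becomes a single bond. In the product, C6 carries the open valence. The reaction is a five-membered ring closure by an aryl radical onto an allyl group.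

The forecaster reasoned that the aryl radical had no stabilization to lose and that its unpaired electron pointed toward the alkene. The addition should be easy, with an early transition state and a long forming bond. The forecaster thought that the short and stiff tether would add a little to the barrier, and it expected the electron-poor ring to help the addition slightly.

The optimised transition state has C7-C9 at 2.32 Å at the saddle and C6-C7 measuring 1.34 Å in the transition state. The forecast of 2.29 Å for C7-C9 lay 0.03 Å too short. The structures on either side have a C6-C7 separation of 1.32 Å at the reactant end, C6-C7 measuring 1.48 Å at the product end of the path and C7-C9 measuring 1.52 Å in the path's last minimum.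

Now the energy. Counting starts at the reactant-side minimum, with gas-phase electronic energy. The neural network potential OrbMol v2 provided both geometries and energies. The computation shows a 4.8 kcal/mol barrier. The blind forecast of 6.0 kcal/mol for the barrier came out 1.2 kcal/mol too high. Last comes a reaction energy that comes to -30.8 kcal/mol between the minima at either end. The path began from a single initial conformer. The potential stands in for ωB97M-V in def2-TZVPD.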